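I list the bonds of `Brc1ccc(-c2cnc[c:6]([N:8]=[N+:7]=[N-:2])[n:5]2)cc1>>Brc1ccc(-c2cnc[c:6]3[n:8][n:7][n:2][n:5]23)cc1`: N5-N2 has to form, and none has to break. I read the left side. The azide group is attached to C6 through N8. N7 stands in the middle of the chain, and N2 is its terminal nitrogen. N5 is a ring nitrogen bonded to C6. The other carbon bonded to N5 carries the bromophenyl group. I join N2 to N5. A five-membered ring closes, made of C6, N8, N7, N2 and N5, and it shares the C6-N5 edge with the six-membered ring. The step drawn here, read from left to right, is an azide-tetrazole ring closure.

Two numbers are open. How high is the saddle point above the azide? What energy separates the azide from the fused tetrazole? And how far do those numbers differ from level to level?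

I start from the level of the structures. The saddle point and the minima on both sides were optimised at B3LYP-D3(BJ)/def2-SVP. Every other level here is a single point on those structures. Unless something else is named, an energy here is an electronic energy at B3LYP-D3(BJ)/def2-SVP in the gas phase and a barrier is counted from the reactant at its lowest located minimum. The climb to the saddle point comes out as a 21.6 kcal/mol barrier at B3LYP-D3(BJ)/def2-SVP in the gas phase, in electronic energy, above the reactant at its lowest located minimum. For the ring closure as a whole I have a reaction energy of 4.5 kcal/mol at B3LYP-D3(BJ)/def2-SVP in the gas phase, in electronic energy, between the reactant and the product, each at its lowest located minimum.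

I keep the structures and change the basis set. What does B3LYP-D3(BJ)/def2-TZVP say? The calculation arrives at a 20.9 kcal/mol barrier at B3LYP-D3(BJ)/def2-TZVP//B3LYP-D3(BJ)/def2-SVP in the gas phase, in electronic energy, above the reactant at its lowest located minimum. The two ends of the step are separated by a reaction energy of 4.0 kcal/mol at B3LYP-D3(BJ)/def2-TZVP//B3LYP-D3(BJ)/def2-SVP in the gas phase, in electronic energy, between the reactant and the product, each at its lowest located minimum. From B3LYP-D3(BJ)/def2-SVP to B3LYP-D3(BJ)/def2-TZVP//B3LYP-D3(BJ)/def2-SVP the barrier, counted from the reactant at its lowest located minimum, moves by 0.7 kcal/mol: the two values count as about the same; both barriers are in electronic energy in the gas phase.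

Next comes M06-2X/6-31G(d). Its climb is a 21.6 kcal/mol barrier at M06-2X/6-31G(d)//B3LYP-D3(BJ)/def2-SVP in the gas phase, in electronic energy, above the reactant at its lowest located minimum. The two ends now show a reaction energy of -2.3 kcal/mol at M06-2X/6-31G(d)//B3LYP-D3(BJ)/def2-SVP in the gas phase, in electronic energy, between the reactant and the product, each at its lowest located minimum. From B3LYP-D3(BJ)/def2-SVP to M06-2X/6-31G(d)//B3LYP-D3(BJ)/def2-SVP the barrier, counted from the reactant at its lowest located minimum, moves by 0.0 kcal/mol: the two values count as about the same; both barriers are in electronic energy in the gas phase.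

What about ωB97M-V/def2-TZVP? I find a 20.8 kcal/mol barrier at ωB97M-V/def2-TZVP//B3LYP-D3(BJ)/def2-SVP in the gas phase, in electronic energy, above the reactant at its lowest located minimum. The closure carries a reaction energy of -1.4 kcal/mol at ωB97M-V/def2-TZVP//B3LYP-D3(BJ)/def2-SVP in the gas phase, in electronic energy, between the reactant and the product, each at its lowest located minimum. From B3LYP-D3(BJ)/def2-SVP to ωB97M-V/def2-TZVP//B3LYP-D3(BJ)/def2-SVP the barrier, counted from the reactant at its lowest located minimum, moves by 0.8 kcal/mol: the two values count as about the same; both barriers are in electronic energy in the gas phase.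

That leaves one pair of levels with two basis sets. I take ωB97X-D/def2-SVP and get a 23.3 kcal/mol barrier at ωB97X-D/def2-SVP//B3LYP-D3(BJ)/def2-SVP in the gas phase, in electronic energy, above the reactant at its lowest located minimum. The ends of the step give a reaction energy of 0.6 kcal/mol at ωB97X-D/def2-SVP//B3LYP-D3(BJ)/def2-SVP in the gas phase, in electronic energy, between the reactant and the product, each at its lowest located minimum. From B3LYP-D3(BJ)/def2-SVP to ωB97X-D/def2-SVP//B3LYP-D3(BJ)/def2-SVP the barrier, counted from the reactant at its lowest located minimum, rises by 1.7 kcal/mol; both barriers are in electronic energy in the gas phase. I finish with ωB97X-D/def2-TZVP, where the climb stands as a 22.6 kcal/mol barrier at ωB97X-D/def2-TZVP//B3LYP-D3(BJ)/def2-SVP in the gas phase, in electronic energy, above the reactant at its lowest located minimum. The closure there comes with a reaction energy of -0.1 kcal/mol at ωB97X-D/def2-TZVP//B3LYP-D3(BJ)/def2-SVP in the gas phase, in electronic energy, between the reactant and the product, each at its lowest located minimum.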